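Look at the groups on the reacting atoms in `Brc1ccc([C:6](=[CH2:5])[N-:9][N+:7]#[C:8]c2ccccc2)cc1>>Brc1ccc([C:6]2=[N:9][N:7]=[C:8](c3ccccc3)[CH2:5]2)cc1`: a phenyl group on C8, a para-bromophenyl group on C6, and two hydrogens on C5. The step drawn here, read from left to right, is a 1,5-electrocyclisation of an N-vinyl nitrile imine. What is the reactant? It is an open chain of five atoms, running C5, C6, N9, N7, C8, with an aromatic ring on C6 and another on C8. The chain starts at a methylene end, C5, double-bonded to C6. C6 is singly bonded to N9, and N9 bears the formal negative charge. Its neighbour N7 bears the formal positive charge and is triple-bonded to C8. The bromine stands on its ring at the position para to C6, outside the chain, and takes no part in any bond that changes. Which bonds have to change? The two ends of the chain meet: C8-C5 forms, and that is the one new connection of the step. C6-C5 drops to a single bond. N9-C6 rises to a double bond. C8-N7 is drawn as a triple bond on the left and as a double bond on the right. Does anything break outright? No: every atom of the chain stays joined to its neighbours, and both hydrogens stay on C5. What is new in the product? It has a ring of five atoms and no formal charges, and C5 now bears its two hydrogens as a ring methylene group between C6 and C8. Both barriers are electronic energies in the gas phase, counted from the reactant at its lowest located minimum, on geometries from B3LYP-D3(BJ)/def2-SVP. At M06-2X/def2-TZVP this step's barrier is 17.8 kcal/mol, at ωB97M-V/def2-TZVP 12.9 kcal/mol: a move by -4.9 kcal/mol. Eight of ten of the 52 steps of its class computed alike show a move between -5.1 kcal/mol and -3.7 kcal/mol, with a median of -4.8 kcal/mol: this step lies inside that span. The barrier at M06-2X/def2-TZVP with the class's median added came within 1.1 kcal/mol of the barrier at ωB97M-V/def2-TZVP in eight of ten or more of these steps: allow for as much on a next step of the class. For this step the sum is 13.0 kcal/mol and the barrier at ωB97M-V/def2-TZVP 12.9 kcal/mol: 0.1 kcal/mol apart, within the allowance; taken as it is, the barrier at M06-2X/def2-TZVP misses that at ωB97M-V/def2-TZVP by 4.9 kcal/mol; this step is one of the 52 steps counted.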